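Start with me at the reactant end of the path, before any bond has started to change. You have two molecules there, and the reaction as drawn runs like this: `FC(F)(F)[C:6]#[N+:2][O-:3].COC[CH:8]=[CH2:5]>>COC[C@@H:8]1[O:3][N:2]=[C:6](C(F)(F)F)[CH2:5]1`. The step drawn here, read from left to right, is a 1,3-dipolar cycloaddition of a nitrile oxide to an alkene.

Take the partners one at a time. What stands on the left? The nitrile oxide `[O-:3][N+:2]#[C:6]C(F)(F)F` is a short chain: O3 sits on N2, N2 sits on C6, and C6 carries a trifluoromethyl group. C6-N2 is drawn as a triple bond, N2 bears a formal positive charge and O3 a formal negative one. Those three atoms are the whole reacting part of this molecule, and the only group on them is the one at C6.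

And the alkene? In `[CH2:5]=[CH:8]COC` the double bond lies between C8 and C5. C5 is a methylene end with two hydrogens. C8 holds one hydrogen and a methylene group, and that methylene group carries a methoxy group. The ether oxygen therefore stands one carbon away from C8.

Which bonds have to change on the way across? Two bonds form. C6-C5 forms, joining the carbon of the nitrile oxide to the methylene end of the alkene. O3-C8 forms, joining the oxygen of the nitrile oxide to the alkene carbon that bears the side chain. C5-C8 drops to a single bond. C6-N2, a triple bond on the left, stands as a double bond on the right. O3 stays bonded to N2 in the drawing.

Where does everything end up? Look at the product, `COC[C@H:8]1[CH2:5][C:6](C(F)(F)F)=[N:2][O:3]1`. It is a five-membered ring of O3, N2, C6, C5 and C8, and it carries no formal charges. C6 keeps its trifluoromethyl group and has its double bond to N2. C5 is now the ring methylene between C6 and C8. C8 bears O3, C5, its hydrogen and the side chain with the methoxy group, and it is drawn as a stereocentre with one configuration.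

What lies between the two ends of the path? At the saddle point the reacting atoms O3, N2, C6, C5 and C8 form a ring of five atoms.

Energies are electronic, at B3LYP-D3(BJ)/def2-SVP in the gas phase, counted from the complex of the two partners; how far a bond has come means the share made of its change in Wiberg bond order between the path's two ends. 11.0 kcal/mol is the barrier, -45.0 kcal/mol the reaction energy. At the saddle point C6-C5 measures 2.22 Å (bond order 0.28) and O3-C8 measures 2.48 Å (bond order 0.18). At the saddle point the two forming bonds have come 23% of their way on the mean; its class, 1,461 steps computed alike, has a median of 26%, with eight of ten from 21% to 31%: this step lies inside that span. Cut in two at their median reaction energy, -34.6 kcal/mol, these steps part so: the more downhill half has its saddle points at a median of 24%, the other half at 29%: in this class the bonds have come less far at the saddle points of the more downhill steps; this step is of the more downhill half. Its class beside two others computed alike, in the order of their median reaction energies; each gives that median and the median of how far the bonds have come at the saddle points: this step's class, 1,461 steps: -34.6 kcal/mol, 26%; a cycloreversion of a primary ozonide to a carbonyl oxide and a carbonyl compound, 32 steps: -10.1 kcal/mol, 54%; a retro-hetero-Diels-Alder loss of carbon dioxide from a 3,6-dihydro-2-pyranone to a diene, 409 steps: -0.4 kcal/mol, 53%. Within 5 points of the median of this step's class: there lie eight of ten or more of its steps, and so much a next step of the class has to allow for; less far the more downhill that next step is. For steps of this kind the more reliable ωB97M-V/def2-TZVP puts the reaction energy about 10 kcal/mol lower than B3LYP-D3(BJ)/def2-SVP does, which would make it about -55 kcal/mol for this step. At ωB97M-V/def2-TZVP the median reaction energy for this step's class would be about -45 kcal/mol in place of -34.6 kcal/mol.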